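In `C[C:5]#[N+:3][CH2-:2].C[C@H](Cl)[CH:7]=[O:6]>>C[C@H](Cl)[C@@H:7]1[C:5](C)=[N:3][CH2:2][O:6]1`, two bonds have to be made, C5-C7 and C2-O6. No bond has to break outright, and C7-O6 drops to a single bond. C5 is drawn with a methyl group, C2 is a methylene end, and C7 carries one hydrogen beside the carbon that bears chlorine and a methyl group. Each end of the three-atom chain meets one atom of the carbonyl group, so a ring closes, and that ring holds five atoms.

The step drawn here, read from left to right, is a 1,3-dipolar cycloaddition of a nitrile ylide to a carbonyl group. Partner A is `[CH2-:2][N+:3]#[C:5]C`, which bears C2, N3 and C5, and partner B is `C[C@H](Cl)[CH:7]=[O:6]`, which bears O6 and C7. Partner A is drawn with a formal positive charge on N3 and a formal negative charge on C2, and its triple bond appears as a double bond in the product. Partner B is drawn neutral. Does that drawing tell which partner gives electrons? That stays open until the charges are in hand.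

The geometry comes next: how close have the reacting atoms come at the saddle point, and how does that compare with the finished ring? The optimised saddle point has 2.11 Å for C5-C7 and 2.54 Å for C2-O6 at the transition state. The path then ends with C5-C7 at 1.53 Å at the product end of the path and C2-O6 at 1.43 Å.

How much bonding do those distances stand for, and what remains of the old bonds? Charges are IAO charges and bond orders are Wiberg bond orders in the IAO basis, at B3LYP-D3(BJ)/def2-SVP. The saddle point has a C5-C7 bond order of 0.37 at the transition state and a C2-O6 bond order of 0.14. For the bonds already present, the same structure has a C7-O6 bond order of 1.61 and a C2-N3 bond order of 1.60. Counted against the product, how far has each new bond come? C5-C7 has covered 29% of the way to its product bond order at the transition state, and C2-O6 has covered 11% of the way to its product bond order. The two forming bonds have made 20% of their change in bond order on average, and the transition state is early.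

Now the question left open: which partner gives electrons, and how much? Partner A has given up 0.30 e of charge at the transition state, and partner B has taken up 0.30 e of charge at the transition state. What do the two atoms of the C2-O6 contact show? C2 goes from -0.25 e on C2 at the reactant end of the path to -0.16 e on C2 at the transition state. O6 goes from -0.43 e on O6 at the reactant end of the path to -0.50 e on O6 at the transition state. And the frontier orbitals, which pairing do they favour? The gap from the HOMO of partner B to the LUMO of partner A at B3LYP-D3(BJ)/def2-SVP, 7.3 eV, is larger than the gap from the HOMO of partner A to the LUMO of partner B at B3LYP-D3(BJ)/def2-SVP, 3.9 eV.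

What does it cost to bend each partner into its shape at the saddle point? Energies are given in electronic energy with zero-point energy at ωB97M-V/def2-TZVP//B3LYP-D3(BJ)/def2-SVP in the gas phase, unless something else is named, and a barrier is counted from the complex of the two partners. In the calculation, the electronic distortion energy of partner B at B3LYP-D3(BJ)/def2-SVP in the gas phase, 8.5 kcal/mol, is larger than that of partner A, 7.4 kcal/mol. Against that cost stands an electronic interaction energy of -23.7 kcal/mol between the two distorted partners at the transition state at B3LYP-D3(BJ)/def2-SVP in the gas phase.

How high, then, is the barrier? The calculation gives a 1.6 kcal/mol barrier in electronic energy with zero-point energy above the complex of the two partners at ωB97M-V/def2-TZVP//B3LYP-D3(BJ)/def2-SVP in the gas phase. How firm is that figure across methods? Keeping the structures of the saddle point and of the minima on both sides as B3LYP-D3(BJ)/def2-SVP gave them, the barrier in electronic energy with zero-point energy above the complex of the two partners in the gas phase is 1.5 kcal/mol at B3LYP-D3(BJ)/def2-SVP, 0.1 kcal/mol at PBE0-D3(BJ)/def2-SVP, 1.6 kcal/mol at ωB97X-D/6-311+G(d,p), 2.0 kcal/mol at ωB97X-D/def2-TZVP and 1.6 kcal/mol at ωB97M-V/def2-TZVP. And where does the step end? The path closes with a reaction energy of -54.9 kcal/mol in electronic energy with zero-point energy between the minima at the two ends of the path at ωB97M-V/def2-TZVP//B3LYP-D3(BJ)/def2-SVP in the gas phase.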